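`FC(F)(F)[C:4]([CH:9]=[C:2]=[O:7])=[O:1].C1CC[C:8](=[O:3])C1`

O1-C8 and C2-O3 are the two bonds to be made in `FC(F)(F)[C:4]([CH:9]=[C:2]=[O:7])=[O:1].C1CC[C:8](=[O:3])C1>>FC(F)(F)[C:4]1=[CH:9][C:2](=[O:7])[O:3][C:8]2(CCCC2)[O:1]1`, and no bond between the labelled atoms is lost outright. As drawn, from left to right, this step is a [4+2] cycloaddition of an alpha-oxoketene with a carbonyl compound to a 1,3-dioxin-4-one.

On the left stand two molecules. In the oxoketene, C4 is a ketone carbon: it carries O1 as its carbonyl oxygen, a trifluoromethyl group and C9. C9 bears one hydrogen and is double-bonded to C2, the ketene carbon, whose only other neighbour is O7, joined to it by a second double bond. The partner is cyclopentanone, a five-membered carbocycle in which the carbonyl carbon C8 carries O3 and two ring methylene groups.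

The new bond O1-C8 joins the ketone oxygen of the oxoketene to the carbonyl carbon of cyclopentanone, and the new bond C2-O3 joins the ketene carbon to the carbonyl oxygen. O1-C4 drops to a single bond, as do C8-O3 and C9-C2, and C4-C9 rises to a double bond.

On the right stands one molecule, built on a six-membered ring of C4, C9, C2, O3, C8 and O1. In this ring, C2 is an ester carbonyl carbon, bonded to C9 and O3 and bearing O7. C8 has become a ketal carbon: it carries O1, O3 and the two methylene groups, and it is the one atom shared by the new ring and the five-membered carbocycle.

By reaction energy is meant the difference between the separate, relaxed molecules of the two sides; all energies are electronic energies in the gas phase; only the level of the energy changes: the geometries are those of B3LYP-D3(BJ)/def2-SVP. This step's reaction energy reads -29.5 kcal/mol at B3LYP-D3(BJ)/def2-SVP and -21.1 kcal/mol at B3LYP-D3(BJ)/def2-TZVP, a shift of +8.4 kcal/mol. Over 473 counted steps of this class, the same change of level shifts the reaction energy by +7.6 kcal/mol in the median, by +6.4 kcal/mol to +9.2 kcal/mol in eight of ten; this step, one of those counted, lies inside that span. For a further step in this class, the estimate of the reaction energy at B3LYP-D3(BJ)/def2-TZVP is the value at B3LYP-D3(BJ)/def2-SVP plus 7.6 kcal/mol, usually to within 1.6 kcal/mol, that span's farthest reach from its median; the margin is on the shift between the two levels alone, not on how accurate either level is. On this step: -29.5 kcal/mol plus 7.6 kcal/mol gives -21.9 kcal/mol; the value computed at B3LYP-D3(BJ)/def2-TZVP is -21.1 kcal/mol; the difference, 0.8 kcal/mol, is inside the margin.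

How often such an estimate holds was counted on some computed cases of the class; for further cases it may hold less often.

On the same geometries the more reliable ωB97M-V/def2-TZVP gives this step a reaction energy of -28.0 kcal/mol.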